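Look at the atoms that react in `[C@H]1(CCC[C@@H]2C[C@@H](NC(c3cc(OC)ccc3O)=O)CC[N:4]12)C.[CH3:8][Br:2]>>COc1ccc(O)c(C(=O)N[C@H]2CC[N@+:4]3([CH3:8])[C@H](CCC[C@H]3C)C2)c1.[Br-:2]`. The substrate holds two fused six-membered rings, with an amide group on one ring carbon. N4 is the nitrogen shared by the rings and is bonded to three carbons; one of these carries a methyl group. C8 carries three hydrogens and Br2.

Which bonds have to change? N4-C8 forms and C8-Br2 breaks. On the right, N4 carries four carbons and a positive charge, and Br2 stands alone as an anion. The step is a displacement of halide from an alkyl halide by a tertiary amine.

How long is each of these bonds on its own side of the step? The calculation returns a C8-Br2 length of 1.94 Å at the start of the path and N4-C8 at 1.50 Å at the path's product end.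

How long are the two bonds at the saddle point, and how do the three atoms line up there? The computed structure has an N4-C8 distance of 1.97 Å and C8-Br2 at 2.48 Å in the transition state, with N4-C8-Br2 at 179° at the saddle point.

How much bonding does each of the two bonds have in that structure? For the two answers that come next, GFN2-xTB provided charges and Wiberg bond orders. The saddle point has an N4-C8 bond order of 0.39 in the transition state and a C8-Br2 bond order of 0.55.

Which partner gives electrons? The substrate has given up charge at the transition state, and the bromomethane has taken up charge at the transition state.

How high does the barrier lie? The source of energies and structures is a neural network potential, OrbMol v2. In what comes now, barriers count from the isolated molecules, in gas-phase free energy (298 K, 1 atm, Grimme's treatment of low modes), unless said otherwise. The step has a 39.3 kcal/mol barrier. A single starting conformer underlies the barrier. The potential was fitted to ωB97M-V/def2-TZVPD.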